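The question: how far along its path does the saddle point of this step lie, how does that go with the reaction energy, and does the step go with its class?

Read off the reaction as drawn, `C[N:2](C)[C:9][CH2:1]C(F)(F)F>>C[N:2](C)/[CH:9]=[CH:1]/C(F)(F)F`, the groups at the reacting atoms are these. C9, the carbon without hydrogen on the left, carries the dimethylamino group through N2 and has one other neighbour, C1. C1 is a methylene carbon: it carries two hydrogens, one of them named H1, and the trifluoromethyl group. The trifluoromethyl group thus sits on the atom that gives up the hydrogen, with its three fluorines one carbon away from C1. The dimethylamino group sits on the atom that receives the hydrogen, with its two methyl groups on N2.

As drawn, from left to right, this step is a 1,2-shift of hydrogen in a singlet carbene.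

The reactant, `C[N:2](C)[C:9][CH2:1]C(F)(F)F`, is the carbene: C9 has two bonded neighbours, N2 and C1, and no hydrogen. The product, `C[N:2](C)/[CH:9]=[CH:1]/C(F)(F)F`, is an alkene: C9 and C1 are joined by a double bond, and each of them bears one hydrogen. The count of hydrogens on the two carbons goes from two and none to one and one. C9 keeps the dimethylamino group and C1 keeps the trifluoromethyl group. The chain of heavy atoms, from N2 through C9 and C1 to the carbon of the trifluoromethyl group, is the same on both sides, and the step changes no connection within it.

Between the two structures H1 moves from C1 to C9. The new bond H1-C9 forms and the bond H1-C1 breaks: one bond forms, one bond breaks, and the same hydrogen is in both. C1-C9, a single bond in the reactant, rises to a double bond. N2-C9 is drawn as a single bond on both sides. The other hydrogen on C1 stays where it is.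

What remains to answer concerns the two bonds to H1: how far have H1-C9 and H1-C1 come at the saddle point, and where does that place this step among its like?

How far a bond has come means the share that it has made of its change in Wiberg bond order between the path's two ends; energies are electronic, at B3LYP-D3(BJ)/def2-SVP, in the gas phase, counted from the minimum at the reactant end of the path. The step has a barrier of 31.6 kcal/mol and a reaction energy of -36.7 kcal/mol. The saddle point has H1-C9 at 1.30 Å (bond order 0.47) and H1-C1 at 1.35 Å (bond order 0.43). On the mean the two forming and breaking bonds have come 52% of their way at the saddle point; the 74 steps of its class computed alike show a median of 48%, eight of ten between 38% and 52%: this step lies at the upper edge of that span, within a point of its end. Halved at the median of their reaction energies, -53.6 kcal/mol, these steps show a median of 44% at the saddle points of the more downhill half and of 51% in the other half: in this class the bonds have come less far at the saddle points of the more downhill steps; this step is of the less downhill half. Beside two other classes computed alike, from the most downhill on, each with its median reaction energy and the median of how far the bonds have come at its saddle points: this step's class, 74 steps: -53.6 kcal/mol, 48%; a [2+2] cycloaddition of a ketene with a carbonyl compound to a beta-lactone, 371 steps: -30.4 kcal/mol, 34%; a loss of carbon dioxide from a 1,3,4-oxadiazol-2(3H)-one to a nitrile imine, 44 steps: +37.1 kcal/mol, 70%. In this step's class the bonds have come within 10 points of the class's median in eight of ten or more of the steps: so much to allow for on a next step of the class; less far the more downhill that next step is.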